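In `N#CC[C:5](CC#N)=[CH:4][CH2:9][N:6]=[N+:7]=[N-:3]>>N#CC[C:5](CC#N)([CH:4]=[CH2:9])[N:3]=[N+:7]=[N-:6]` you have to make N3-C5 and break N6-C9. The step drawn here, read from left to right, is a [3,3]-sigmatropic shift of an allylic azide (Winstein rearrangement). What does the reactant look like? C4-C5 is drawn as a double bond. C5 bears two cyanomethyl groups and C4 carries one hydrogen. Next to C4 stands C9, a methylene carbon that holds the azide through N6. Where is N3 in that azide? N7 stands in the middle with a formal positive charge, and N3 is the terminal nitrogen with the formal negative charge. The two atoms that have to meet are the azide's terminal N3 and C5, the carbon at the other end of the allyl unit C5, C4, C9. What happens in the carbon chain? C4-C5 drops to a single bond and C9-C4 rises to a double bond. And what is new in the product? C5 now holds the azide through N3 and carries a vinyl group made of C4 and C9, while N6 has become the terminal nitrogen with the formal negative charge. Geometries from B3LYP-D3(BJ)/def2-SVP; on them electronic energies in the gas phase, barriers from the reactant at its lowest located minimum. This step's barrier is 25.0 kcal/mol at B3LYP-D3(BJ)/def2-SVP and 27.2 kcal/mol at ωB97M-V/def2-TZVP: it moves by +2.2 kcal/mol. Its class, 71 steps computed alike, has a median of +2.5 kcal/mol for that change, with eight of ten from +2.1 kcal/mol to +3.3 kcal/mol: this step lies inside that span. For a next step computed alike expect the barrier at ωB97M-V/def2-TZVP within 0.8 kcal/mol of its barrier at B3LYP-D3(BJ)/def2-SVP plus the class's median: in the class itself that held for eight of ten or more of the steps. Left as it stands, this step's 25.0 kcal/mol at B3LYP-D3(BJ)/def2-SVP lies 2.2 kcal/mol from its barrier at ωB97M-V/def2-TZVP; once the median is added the distance is 0.3 kcal/mol (the sum: 27.5 kcal/mol): within the allowance. This step is one of the 71 steps counted.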